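The first reaction is `C/[CH:11]=[C:13](\C)O[CH:14]1N[CH:7]1[NH2:6]>>[H]/[N:6]=[CH:7]\N[CH:14]1O[C:13]1(C)[CH2:11]C`, and the second reaction is `[H]/N=N\[CH:4]=[CH:10]\[CH:3](O)[CH:12]=O>>[H]/N=N\[CH:4]([CH:12]=O)/[CH:10]=[CH:3]\O`. Do the opening of the aminoaziridine enol ether to an epoxide and the shift of the formyl group along the open diazene chain lie close to each other in barrier, in electronic energy and in free energy alike?

The starting molecule of the first reaction is an aziridine with a substituent on each ring carbon. The ring holds C14, C7 and one nitrogen that bears a hydrogen. C14 carries an oxygen, and that oxygen belongs to an enol ether: it is bonded to C13, which bears a methyl group and is doubly bonded to C11, and C11 bears the other methyl group. C7 carries an amino group with N6 as its nitrogen, and H6 is one of the hydrogens on N6. Read across the arrow, six bonds change. The hydrogen H6 passes from N6 to C11: C11-H6 forms and N6-H6 breaks. C14-C7 breaks, and the aziridine opens. C14-C13 forms. The oxygen is bonded to both of these carbons, so a new three-membered ring closes, an epoxide. C7-N6 rises to a double bond and C13-C11 drops to a single bond. At the transition state the reacting atoms form a ring of six atoms: H6, C11, C13, C14, C7 and N6. In the product C13 bears a methyl group and an ethyl group, the ethyl group being built on C11. C14 bears the old ring nitrogen, which remains bonded to C7 and now belongs to an open chain, a formamidine with N6 as its imine nitrogen.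

The second reaction has no ring on either side of the arrow. Its starting molecule is an open chain with a diazene group at one end: two nitrogens joined by a double bond, the outer one bearing a hydrogen, the inner one bonded to C4. C4 is doubly bonded to C10, C10 is bonded to C3, and C3 bears a hydroxyl group and a formyl group with C12 as its carbon. Four bonds change. C3-C12 breaks and C12-C4 forms, so the formyl group passes from C3 to C4. C3-C10 rises to a double bond and C4-C10 drops to a single bond. At the transition state the reacting atoms form a ring of four atoms: C3, C10, C4 and C12. The product holds a new enol, with the hydroxyl group on C3 and C3 doubly bonded to C10, while C4 now bears the diazene group and the formyl group on one carbon. The nitrogen-nitrogen double bond stands in both drawings.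

The two drawings share one move. In each, one carbon gives up a carbon-carbon bond to one neighbour and takes up a new one to a carbon of the drawn carbon-carbon double bond, and that double bond ends as a single bond. They part in much else. The first reaction trades one three-membered ring for another and ends with a new carbon-nitrogen double bond; the second reaction keeps an open chain and ends with its carbon-carbon double bond at a new place. Two bonds form and two break in the first reaction; one forms and one breaks in the second. At the start the hydrogens of the aziridine stand on its two methyl groups, on C11, on C14 and C7, on the ring nitrogen and on N6. Those of the open chain stand on the outer diazene nitrogen, on C4, C10 and C3, on the hydroxyl oxygen and on C12.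

Between the aziridine and the open chain, in the first reaction a hydrogen is among the atoms whose bonds form or break, in the second reaction none is; both start from one molecule and end as one; the two are paired because their electronic barriers lie within 5.0 kcal/mol, their heavy atoms within three, they share no molecule and are not of one class.

All barriers here stand at ωB97M-V/def2-TZVP on geometries from B3LYP-D3(BJ)/def2-SVP in the gas phase; each barrier is counted from the minimum at the reactant end of the path. A frequency calculation at B3LYP-D3(BJ)/def2-SVP gives the zero-point and thermal terms; the temperature is 298.15 K.

The first reaction's barrier in kcal/mol: electronic energy 59.1; with zero-point energy 55.6; enthalpy 54.9; free energy (harmonic, 1 atm) 57.3; free energy (low modes after Grimme, 1 M) 56.6.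

The barrier of the second reaction, kind by kind, in kcal/mol: 58.3 (electronic energy), 56.4 (with zero-point energy), 56.1 (enthalpy), 57.2 (free energy, harmonic, 1 atm), 56.9 (free energy, low modes after Grimme, 1 M).

From 1 atm to 1 M neither free-energy barrier moves: in each reaction one species becomes one saddle point. What is left of the last step once the standard state is set aside, -0.7 in the first reaction and -0.3 kcal/mol in the second, is the low modes' treatment after Grimme.

In electronic energy and in free energy (low modes after Grimme, 1 M) alike the two barriers lie within 1.0 kcal/mol of each other. Zero-point energy gives -1.6, the step to enthalpy -0.4, the step to free energy +1.3 and the last step -0.4 kcal/mol to the first reaction's barrier less the second's: in sum -1.1 kcal/mol, from +0.8 kcal/mol in electronic energy to -0.3 kcal/mol in free energy (low modes after Grimme, 1 M); a plus raises the first reaction's barrier against the second's. Of the four steps zero-point energy moves the gap most; among pairs of this kind (a hydrogen at the changing bonds in one reaction alone; both from one molecule to one) chosen as this one is, computed alike, in which one step leads at all, it is that step in 74 of every 100; zero-point energy and the step to free energy pull against each other. Zero-point energy shifts the first reaction's barrier by -3.5 and the second reaction's by -1.9 kcal/mol; the lower of the two steps is the first reaction's.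

N6-H6 stands in the amino group on C7, a ring carbon of the aziridine. Before anything changes the first reaction has twelve bonds to hydrogen as drawn, the second six. The first reaction has twelve modes above 2,500 cm-1 in the reactant and eleven at the saddle point; the second has six and six; in both the first count equals the number of bonds to hydrogen atoms; in the first reaction one bond to hydrogen breaks, N6-H6, and one such mode is missing at the saddle point; in the second reaction none breaks and none is missing. The first reaction's zero-point step has -5.3 from the modes above 2,500 cm-1 and +1.8 kcal/mol from all other modes together, the second's 0.0 and -1.9 kcal/mol: the part of the modes above 2,500 cm-1 is the lower in the first reaction. As in 79 of 100 pairs of this kind, the reaction with a hydrogen among the atoms whose bonds form or break has the lower zero-point step; this share is counted over all pairs of the kind, and asks only which zero-point step is the lower. The modes above 2,500 cm-1 are the stretches of the bonds to hydrogen; in the first reaction the hydrogen whose bond breaks has no such stretch at the saddle point, and that stretch's zero-point energy comes off the barrier; all other modes together close again 3.7 kcal/mol of the gap of 5.3 kcal/mol that the modes above 2,500 cm-1 put between the two zero-point steps.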